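Which bonds have to be made and broken in `CC(C)(C)[B@H-:3](C)[N+:5](C)=[CH2:6]>>CC(C)(C)[B:3](C)[N:5](C)[CH3:6]`? The step drawn here, read from left to right, is a hydride shift from boron to carbon in the Lewis adduct of a borane and an imine. The step starts from the Lewis adduct of the borane and the imine, and the B-N bond stays; the saddle point and the path are computed here for that adduct alone, in the gas phase. You make H3-C6 and you break B3-H3, and C6-N5 drops to a single bond. What does the reactant hold at the reacting atoms? B3 is four-coordinate and carries a formal negative charge; its substituents are a tert-butyl group, a methyl group, H3 and N5. N5 carries a formal positive charge, and besides B3 and C6 it bears a methyl group. C6 is a methylene end, double-bonded to N5 and carrying its two hydrogens. And what is new in the product? C6 is now a methyl carbon, so N5 bears two methyl groups, B3 bears three substituents, and the molecule has no formal charges. In the steps of this class one molecule passes through the saddle point; either barrier is a height above the reactant at its lowest located minimum; energies, harmonic frequencies and geometries are from B3LYP-D3(BJ)/def2-SVP, gas phase. A barrier with zero-point energy is the electronic barrier plus the change in the energy that vibrations retain at absolute zero. This step's barrier is 27.4 kcal/mol in electronic energy and 25.9 kcal/mol with zero-point energy: a correction of -1.5 kcal/mol. In the 108 steps counted for this class the median correction is -1.4 kcal/mol, four in five from -1.7 kcal/mol to -0.9 kcal/mol; this step's correction lies inside that range. For a further step of the class: its electronic barrier less 1.4 kcal/mol, margin 0.5 kcal/mol: enough in at least four of five counted steps. For this step the median correction gives 26.0 kcal/mol, the computed barrier 25.9 kcal/mol: a gap of 0.1 kcal/mol, inside the margin.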